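Question: for the reaction `C=[C:4](C)/[N:5]=[N:3]\[CH3:7]>>[N-:5]=[N+:3]=[CH2:7].C=[CH:4]C`, which bonds change, where does the transition state lie, how high is the barrier, and do the bonds change together or one after the other?

One new bond has to be made, C4-H7, and two have to be broken, C4-N5 and C7-H7. The reactant shows what this asks of the atoms. In `C=[C:4](C)/[N:5]=[N:3]\[CH3:7]`, C4 carries a methyl group and a methylene end and is joined to N5. N5 is double-bonded to N3, and N3 holds the methyl carbon C7. Of the three hydrogens on C7, H7 is the one that has to move, from C7 over to C4.

The molecule then comes apart into two pieces of structure. C4 carries the former H7 in place of N5, and with its two carbon neighbours it leaves as `C=[CH:4]C`. C7-N3 rises to a double bond. N5-N3 is drawn as a double bond on both sides. The two nitrogens and C7 leave as `[CH2:7]=[N+:3]=[N-:5]`, with a formal positive charge on N3 and a formal negative charge on N5. The reacting atoms C4, N5, N3, C7 and H7 form a ring of five atoms at the transition state.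

Now the path, starting from the reactant end. What follows is electronic energy at B3LYP-D3(BJ)/def2-SVP in the gas phase wherever nothing else is named, with each barrier counted from the minimum at the reactant end of the path. Bond orders are Wiberg bond orders in the IAO basis. The three bonds to watch are C4-H7, C4-N5 and C7-H7: at 24% of the stretch of the path in which the bonds change the electronic energy at B3LYP-D3(BJ)/def2-SVP in the gas phase is 26.3 kcal/mol above the minimum at the reactant end of the path, with C4-H7 at 1.98 Å (bond order 0.06), C4-N5 at 1.87 Å (0.77), C7-H7 at 1.10 Å (0.90).

Where does the transition state lie? The transition state lies at 55% of the stretch of the path in which the bonds change, and judged by how far the bond changes have come, the transition state is central. How high does it stand? The path has a barrier in electronic energy above the minimum at the reactant end of the path at B3LYP-D3(BJ)/def2-SVP in the gas phase that comes to 50.5 kcal/mol, and beside it stands a barrier in electronic energy above the minimum at the reactant end of the path at ωB97M-V/def2-TZVP//B3LYP-D3(BJ)/def2-SVP in the gas phase that comes to 56.7 kcal/mol.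

Do the bonds change together or one after the other? C4-N5 reaches half of its change at 50% of the stretch of the path in which the bonds change, C4-H7 reaches half of its change at 54% of that stretch, and C7-H7 reaches half of its change at 54% of that stretch. How do the two bonds to H7 compare at the transition state? C4-H7 and C7-H7 are about equally far along at the transition state. Over the whole reaction, the path has a single stage.

On the far side of the transition state, look again at H7 between C4 and C7, and at C4-N5: at 76% of the stretch of the path in which the bonds change the electronic energy at B3LYP-D3(BJ)/def2-SVP in the gas phase is 39.7 kcal/mol above the minimum at the reactant end of the path, with C4-H7 at 1.11 Å (bond order 0.83), C4-N5 at 2.24 Å (0.15), C7-H7 at 1.78 Å (0.12). At 76% of that stretch the path is not yet at its end: the energy there lies 33.6 kcal/mol above the minimum at the product end of the path. The step has a reaction energy of 6.1 kcal/mol in electronic energy between the minima at the two ends of the path at B3LYP-D3(BJ)/def2-SVP in the gas phase.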